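The bond to be made in `C[Si:4](C)(C)[N:6](c1ccccc1F)[CH:8]=[O:9]>>C[Si:4](C)(C)[O:9]/[CH:8]=[N:6]/c1ccccc1F` is Si4-O9, and the bond to be broken is Si4-N6. The step drawn here, read from left to right, is a 1,3-shift of a silyl group from nitrogen to oxygen. On the left stands a formamide with three partners on its nitrogen N6: the silicon Si4, the formyl carbon C8 and a phenyl ring. The ring carries a fluorine on the carbon next to the one bonded to N6, and it is the only ring in the molecule, six carbons in size. Si4 is bonded to four atoms, three methyl carbons and N6. C8 bears one hydrogen and is joined to O9 by a double bond, and O9 has no further partner. On the right stands a trimethylsilyl formimidate, and like the formamide it is neutral as drawn. O9 now has two partners, Si4 and C8, and the four atoms around Si4 are three methyl carbons and O9. N6 has two partners as well, C8 and the fluorinated ring. N6-C8 rises to a double bond, drawn with the E geometry, and C8-O9 drops to a single bond. All energies are electronic energies in the gas phase; by reaction energy is meant the difference between the reactant and the product, each at its lowest located minimum; both levels are run on one set of geometries, from B3LYP-D3(BJ)/def2-SVP. This step's reaction energy is 0.8 kcal/mol at M06-2X/def2-TZVP and 2.0 kcal/mol at ωB97M-V/def2-TZVP, a shift of +1.2 kcal/mol. Among the 198 steps counted for this class, shifts run from +0.5 kcal/mol to +1.4 kcal/mol in eight cases of ten, with a median of +0.9 kcal/mol; among those counted, this step lies inside that span. Given a further step of the class, the class's rule gives that step's reaction energy at ωB97M-V/def2-TZVP as the one at M06-2X/def2-TZVP plus 0.9 kcal/mol; 0.5 kcal/mol is the margin, that span's farthest reach from its median; such a margin covers the move from one level to the other and says nothing of the error left at the second. Applied to this step, the rule turns 0.8 kcal/mol into 1.7 kcal/mol (plus 0.9 kcal/mol); at ωB97M-V/def2-TZVP the calculation gives 2.0 kcal/mol, 0.3 kcal/mol away, inside the margin.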